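The opening thought on seeing `C[C@@H:3]1[CH:8]=[C:1](c2ncco2)[CH2:7][S:6]1(=O)=O>>C/[CH:3]=[CH:8]/[C:1](c1ncco1)=[CH2:7].O=[S:6]=O` is of a five-membered ring that comes apart at its sulfur atom on both sides. The step drawn here, read from left to right, is a cheletropic loss of sulfur dioxide from a 3-sulfolene to a diene. The ring holds S6, C3, C8, C1 and C7. S6 carries two oxygen atoms, C3 carries a methyl group, C1 carries the oxazole ring, and C7 is a methylene end. C8 and C1 share the one double bond of the ring. As drawn, C3-S6 and C7-S6 break, and S6 leaves with its two oxygen atoms as sulfur dioxide. C3-C8 rises to a double bond, C1-C7 rises to a double bond, and C8-C1 drops to a single bond.

The forecaster pictured both carbon-sulfur bonds breaking in one concerted motion. It reasoned that the methyl group on C3 would feed electron density into the carbon end of C3-S6 as that bond stretches. The forecaster concluded that C3-S6 should therefore be the more advanced of the two bonds. With only a methylene group at C7, the bond C7-S6 was expected to stay somewhat less advanced. The forecaster expected both bonds to be stretched well past their lengths in the ring, and it expected both to stop short of complete separation. The forecaster concluded that the transition state would be central because each bond should be partly broken at that point. The forecaster reasoned that the oxazole ring on C1 would conjugate with the emerging diene and would lower the energy of the transition state a little. It argued that the substituents should trim the barrier relative to an unsubstituted ring.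

The geometry comes next, and the energies after it. In the calculation the path runs in one stage, with a single imaginary frequency of 231i cm-1. Take the bond at the methyl-bearing carbon. The optimised structures give C3-S6 at 1.86 Å at the reactant end of the path and C3-S6 at 2.48 Å at the transition state. The forecast of 2.45 Å for C3-S6 came out 0.03 Å too short, which counts as a hit. Now the bond at the methylene end. The same structures give C7-S6 at 1.84 Å at the reactant end of the path and C7-S6 at 2.12 Å at the transition state. The forecast of 2.32 Å for C7-S6 came out 0.20 Å too long.

Next come the electrons, and here the bond orders are of Wiberg's kind, in the IAO basis and the charges are IAO charges, at B3LYP-D3(BJ)/def2-SVP. The bond order of C3-S6 at the transition state, 0.26, is smaller than that of C7-S6, 0.47. In the four-carbon chain the calculation has C3-C8 with a bond order of 1.42 at the transition state, C1-C7 with a bond order of 1.25 and C8-C1 with a bond order of 1.41. C3-S6 stands at 64% of its change in bond order, and C7-S6 stands at 40% of its change in bond order. C3-S6 is further along than C7-S6 at the transition state. As for the motion of the atoms, of the stretching of the two breaking bonds in the imaginary mode, C7-S6 makes up 57%. On the sulfur atom, the calculation assigns S6 with a charge of 1.90 e at the reactant end of the path and S6 with a charge of 1.52 e at the transition state. The balance between the two breaking bonds comes to a synchronicity of 0.77 at the transition state. On average the two breaking bonds stand at 52% of their change in bond order at the transition state. The blind forecast that the transition state would be central holds: the transition state is central.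

The energies remain. Energies are given in electronic energy at ωB97M-V/def2-TZVP//B3LYP-D3(BJ)/def2-SVP in the gas phase, unless something else is named, and a barrier is counted from the minimum at the reactant end of the path. The step as a whole comes with a reaction energy in electronic energy between the minima at the two ends of the path at ωB97M-V/def2-TZVP//B3LYP-D3(BJ)/def2-SVP in the gas phase that comes to 14.0 kcal/mol. The climb comes out as a 32.0 kcal/mol barrier in electronic energy above the minimum at the reactant end of the path at ωB97M-V/def2-TZVP//B3LYP-D3(BJ)/def2-SVP in the gas phase. The blind forecast of 33.0 kcal/mol for the barrier in electronic energy above the minimum at the reactant end of the path at ωB97M-V/def2-TZVP//B3LYP-D3(BJ)/def2-SVP in the gas phase came out 1.0 kcal/mol too high, which counts as a hit.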